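`Br[C:4]#[N+:6][O-:9].CS[CH:2]=[CH2:7]`

Note to self, drawing before anything else. Bromine sits on C4, a methylsulfanyl group sits on C2, and C7 is a bare methylene end: `Br[C:4]#[N+:6][O-:9].CS[CH:2]=[CH2:7]>>CS[C@H:2]1[C:4](Br)=[N:6][O:9][CH2:7]1`. The step drawn here, read from left to right, is a 1,3-dipolar cycloaddition of a nitrile oxide to an alkene.

On the left stand two molecules. `[O-:9][N+:6]#[C:4]Br` is the bromo nitrile oxide, with C4 triple-bonded to N6, a formal plus on N6 and a formal minus on O9. `[CH2:7]=[CH:2]SC` is methyl vinyl sulfide, with C2-C7 as its double bond. On the right stands one molecule, `CS[C@@H:2]1[CH2:7][O:9][N:6]=[C:4]1Br`, a five-membered ring of C2, C4, N6, O9 and C7, with a stereocentre drawn at C2. New on the product side is C4-C2, joining the bromine-bearing carbon to the sulfur-bearing one. Also new is O9-C7, joining the oxygen to the methylene end. No drawn bond is gone outright. C4-N6 drops to a double bond, C2-C7 drops to a single bond, and the formal charges on N6 and O9 are gone.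

Both reaction energies are differences between the separate, relaxed molecules of the two sides, product side less reactant side; in this class two molecules become one; everything here is at B3LYP-D3(BJ)/def2-SVP in the gas phase, the geometries and harmonic frequencies too; 298.15 K, every species an ideal gas at 1 atm. In electronic energy the reaction energy is -49.1 kcal/mol, in free energy -32.4 kcal/mol: this step's correction comes to +16.7 kcal/mol. The entropy term alone comes to +14.2 kcal/mol: the product is one molecule where two moved and turned freely, and that motion is now vibration; beside the entropy term stands +2.5 kcal/mol of zero-point energy and thermal enthalpy. Over all 22,021 computed steps in which two molecules become one, whatever their class, none larger than 28 non-hydrogen atoms, the corrections centre on a median of +18.1 kcal/mol, with four in five between +16.1 kcal/mol and +19.7 kcal/mol; where no class is known, add 18.1 kcal/mol to the electronic reaction energy and keep a margin of 2.0 kcal/mol. The margin is too narrow for some kinds of joining, though, whose correction is only about 15 kcal/mol. Among 1,539 counted steps of this class the median correction is +17.3 kcal/mol; +15.4 kcal/mol to +18.5 kcal/mol holds four in five; this step's own correction lies inside that range. The reaction energy in free energy of a further step of this class is estimated by its electronic reaction energy plus 17.3 kcal/mol, the margin being 1.9 kcal/mol (how far that range reaches from its median); what the margin covers is the correction's spread, not the error of a reaction energy. On this step, by the count of molecules alone, -49.1 kcal/mol plus 18.1 kcal/mol gives -31.0 kcal/mol, 1.4 kcal/mol from the computed -32.4 kcal/mol: inside the count's margin of 2.0 kcal/mol. The class's rule, worked likewise: -49.1 kcal/mol plus 17.3 kcal/mol gives -31.8 kcal/mol, 0.6 kcal/mol from the computed -32.4 kcal/mol, inside the class's margin of 1.9 kcal/mol; on this step the class's rule is the closer of the two.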